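`Fc1ccc([C:7]#[N+:4][O-:6])cc1.CCO[C:3]#[CH:8]>>CCO[c:3]1[c:7](-c2ccc(F)cc2)[n:4][o:6][cH:8]1`

`Fc1ccc([C:7]#[N+:4][O-:6])cc1.FC(F)(F)[C:3]#[CH:8]>>Fc1ccc(-[c:7]2[n:4][o:6][cH:8][c:3]2C(F)(F)F)cc1`

The two reactions drawn here belong to one class: read from left to right, each is a 1,3-dipolar cycloaddition of a nitrile oxide to an alkyne.

Same in both: the nitrile oxide, and which of its atoms end up joined to which alkyne carbon. The nitrile oxide is the chain C7, N4, O6, with C7 triple-bonded to N4, a formal plus charge on N4 and a formal minus charge on O6. C7 also carries a phenyl ring with a fluorine para to it, and that ring stays untouched in the drawing. The alkyne is terminal: C3 is triple-bonded to C8, and C8 carries a hydrogen.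

Two bonds form: C7-C3 and O6-C8. Nothing is drawn as breaking. C7-N4 and C3-C8, each triple in the reactants, are ring bonds in the product.

The one change is the group on C3. In the ethoxy member it is an ethoxy group, attached through its oxygen. In the trifluoromethyl member it is a trifluoromethyl group, attached through its carbon. Either way the group sits directly on C3, one end of the new bond C7-C3.

Each product is an isoxazole, a five-membered ring running C3, C7, N4, O6, C8. The fluorophenyl ring is on C7, the hydrogen stays on C8, and the ethoxy or trifluoromethyl group stays on C3, next to C7.

The energies at both levels rest on the geometries optimised at B3LYP-D3(BJ)/def2-SVP; the numbers compared are electronic energies in the gas phase; two barriers that lie 1.0 kcal/mol or less apart count as too close to call; the zero of both barriers is the separated molecules. The ethoxy member comes to a barrier of 11.4 kcal/mol at B3LYP-D3(BJ)/def2-SVP, the trifluoromethyl member to one of 6.7 kcal/mol; the trifluoromethyl member's is the lower by 4.7 kcal/mol. For the ethoxy member the barrier at B3LYP-D3(BJ)/def2-TZVP is 14.4 kcal/mol, for the trifluoromethyl member it is 10.3 kcal/mol; between the two lies a gap of 4.1 kcal/mol, the trifluoromethyl member being the lower. With the change of level the ethoxy member's barrier moves by +3.0 kcal/mol and the trifluoromethyl member's by +3.6 kcal/mol; taken as the trifluoromethyl member's barrier less the ethoxy member's, the gap is -4.7 kcal/mol at B3LYP-D3(BJ)/def2-SVP and -4.1 kcal/mol at B3LYP-D3(BJ)/def2-TZVP, a move of 0.6 kcal/mol. Taking the counted pairs of the class together, 182 pairs of 139 reactions, by size, the median move is 2.6 kcal/mol for a barrier and 0.3 kcal/mol for a gap, and eight gaps of ten move by 0.8 kcal/mol or less; 99 of the pairs have a gap that is called at B3LYP-D3(BJ)/def2-SVP: at B3LYP-D3(BJ)/def2-TZVP the order is kept in 88 of these, turned round in none and too close to call in 11; this pair is among those counted. If a further pair of this class is in question, carry the gap over from B3LYP-D3(BJ)/def2-SVP to B3LYP-D3(BJ)/def2-TZVP unchanged and allow 0.8 kcal/mol, which covers eight cases of ten; against a gap's 0.3 kcal/mol, a barrier's own median move is 2.6 kcal/mol: twice as much or more; these numbers leave aside how near either level comes to the truth. With 0.6 kcal/mol, the move of this pair's gap lies within the allowance of 0.8 kcal/mol; the trifluoromethyl member has the lower barrier at B3LYP-D3(BJ)/def2-SVP and at B3LYP-D3(BJ)/def2-TZVP alike: the order holds.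

How often such an estimate holds was counted on some computed cases of the class; for further cases it may hold less often.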